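The groups on and next to the reacting atoms can be read off the reaction as drawn: `COC(=O)[C@:5]12C[C@@](C)([N+](=O)[O-])[C@H:3]([CH:2]=[CH:4]1)[O:9][C:1]2=O>>COC(=O)[C:5]1=[CH:4][CH:2]=[CH:3][C@](C)([N+](=O)[O-])C1.O=[C:1]=[O:9]`. The step drawn here, read from left to right, is a retro-Diels-Alder loss of carbon dioxide from the bicyclic adduct of a 2-pyrone and an alkene. The reactant is a bicyclic lactone in which three two-atom bridges join C5 and C3. The first bridge is the alkene C4-C2, the second is the lactone link C1-O9, and the third runs through a methylene carbon and a carbon that bears a methyl group and a nitro group. C5 carries a methyl ester group, and its three other neighbours are C4, C1 and the methylene carbon. C3 carries a hydrogen, and its three other neighbours are C2, O9 and the carbon bearing the methyl and nitro groups. C1 bears a carbonyl oxygen beside O9 and has no hydrogen. Two bonds break, C5-C1 and C3-O9. C1 departs with both of its oxygens as carbon dioxide, and O9-C1 rises to a double bond in that molecule. The other product is a cyclohexadiene, a six-membered carbon ring in which C5-C4 and C2-C3 each rise to a double bond and C4-C2 drops to a single bond. C5 and C3 each have four neighbours in the reactant and three in this ring. Every barrier here is an electronic energy at B3LYP-D3(BJ)/def2-SVP; every structure stays as optimised in the gas phase; a solvent model changes the energy alone; each barrier stands above the reactant at its lowest located minimum. In the gas phase this step's barrier is 29.2 kcal/mol; in a conductor-like polarizable continuum model of toluene it is 28.7 kcal/mol, and the shift is -0.5 kcal/mol. Among the steps counted for the class, 400 in all, the shift of the barrier has -0.9 kcal/mol as its median and -1.2 kcal/mol to -0.3 kcal/mol as the span of eight in ten; this step belongs to those counted and lies within that span. As for a further step of this class, take 0.9 kcal/mol off the value in the gas phase, and the result estimates that step's barrier in the conductor-like model of toluene; the margin on that is 0.6 kcal/mol (so far does the span reach from its median); the margin takes up the spread of the shift: how near a continuum model comes to a real solvent is another matter; with 0.6 kcal/mol of margin on 0.9 kcal/mol, eight cases of ten share the sign of the shift, while its size runs from -1.2 kcal/mol to -0.3 kcal/mol. This step's barrier by the rule is 29.2 kcal/mol less 0.9 kcal/mol, which is 28.3 kcal/mol; the barrier computed in the conductor-like model of toluene is 28.7 kcal/mol, and that leaves 0.4 kcal/mol, inside the margin; the barrier in the gas phase, left as it is, lies 0.5 kcal/mol from the value computed in the conductor-like model of toluene. With the geometries unchanged, a better level, ωB97M-V/def2-TZVP, gives this step a gas-phase barrier of 36.3 kcal/mol.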